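The bonds to be made in `O=[N+]([O-])c1cccc([N:2]=[N+:8]=[N-:9])c1.FC(F)(F)[C:1]#[N:6]>>O=[N+]([O-])c1cccc(-[n:2]2[n:8][n:9][n:6][c:1]2C(F)(F)F)c1` are N2-C1 and N9-N6, while the multiple bonds C1-N6 and N8-N9 give up part of their bonding and remain as ring bonds. The step drawn here, read from left to right, is a 1,3-dipolar cycloaddition of an organic azide to a cyano group. The azide `[N-:9]=[N+:8]=[N:2]c1cccc([N+](=O)[O-])c1` is a benzene ring with two substituents in a meta relationship: a nitro group and the three-nitrogen azide chain. In that chain, N2 is bonded to a ring carbon, N8 is the central atom with a formal positive charge, and N9 is the terminal atom with a formal negative charge. Double bonds join N2 to N8 and N8 to N9. The second molecule, `[N:6]#[C:1]C(F)(F)F`, is a small nitrile. Its carbon C1 bears a trifluoromethyl group and is joined by a triple bond to N6, the terminal atom. The two ends of the azide chain thus meet the two ends of the cyano group, with the aryl-bearing nitrogen on the carbon and the negatively charged nitrogen on the nitrile nitrogen. New in `O=[N+]([O-])c1cccc(-n2nnnc2C(F)(F)F)c1` is a five-membered tetrazole ring of four nitrogen atoms and one carbon atom. The nitrophenyl group now stands on a ring nitrogen, and the trifluoromethyl group stands on the only ring carbon. Gas phase, electronic energies, barriers from the separated molecules; the geometries come from B3LYP-D3(BJ)/def2-SVP. From B3LYP-D3(BJ)/def2-SVP to B3LYP-D3(BJ)/def2-TZVP this step's barrier goes from 16.4 kcal/mol to 21.3 kcal/mol: by +4.9 kcal/mol. The median move among 31 steps of its class computed alike is +5.4 kcal/mol; eight of ten are found in the span from +4.5 kcal/mol to +7.5 kcal/mol: this step lies inside that span. Take what B3LYP-D3(BJ)/def2-SVP gives for the barrier of a next step computed alike, add the class's median, and the result estimates the B3LYP-D3(BJ)/def2-TZVP barrier within an allowance of 2.1 kcal/mol: the sum lay that near in eight of ten or more of the steps counted. Left as they are, this step's two barriers are 4.9 kcal/mol apart; once the median is added the distance is 0.5 kcal/mol (the sum: 21.8 kcal/mol): within the allowance. The 31 steps counted include this step.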